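A forecaster working blind has the drawn structures, the bonds that change, the level and the medium in hand, and no number of the calculation. The step as drawn is `COC(=O)[C:5]1=[CH:2][C@@H:1]2C[C@@H]([N+](=O)[O-])[C@H:7]1[O:4][C:8]2=O>>COC(=O)[C:5]1=[CH:7][C@H]([N+](=O)[O-])C[CH:1]=[CH:2]1.O=[C:8]=[O:4]`. As drawn, from left to right, this step is a retro-Diels-Alder loss of carbon dioxide from the bicyclic adduct of a 2-pyrone and an alkene.

In the reactant, a six-membered carbon ring carries the ester group on C5 and the nitro group on the ring carbon next to C7. The ring's one double bond joins C5 and C2. A bridge of two atoms, O4 and the carbonyl carbon C8, links C7 to C1, so the ring and the bridge share C1 and C7 and the bridge closes a lactone. Two bonds break, C1-C8 and C7-O4, and the bridge departs as carbon dioxide. In that molecule O4-C8 rises to a double bond. In the ring, C1-C2 rises to a double bond, C5-C7 rises to a double bond, and C2-C5 drops to a single bond. The ester group stays on C5, and the methylene group between C1 and the carbon bearing the nitro group stays as drawn. The ring product is `COC(=O)C1=C[C@H]([N+](=O)[O-])CC=C1`, a cyclohexadiene.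

The forecaster reasoned that the two bonds would break together while the double bonds shift. It reasoned that the barrier would be set by the cost of stretching these two sigma bonds. It judged that such a loss of carbon dioxide from a bicyclic lactone would be sluggish and would need strong heating. The ester group should pull the alkene electrons toward itself, and the nitro group should resist positive character at C7. Neither group should strongly accelerate the step. The two breaking bonds should differ. The forecaster argued that C7-O4 would be the weaker bond and the more polarised one. C1-C8, a carbon-carbon bond to a secondary allylic centre, should lag somewhat. The forecaster expected C7-O4 to be stretched further than C1-C8 at the transition state. Both bonds should be clearly stretched relative to the reactant, and the product side should not yet be reached. The forecaster concluded that the transition state would be central.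

The calculation locates a saddle point with a single imaginary frequency of 567i cm-1. The carbon-carbon bond comes up for inspection now. The optimised structures have a C1-C8 distance of 1.53 Å at the reactant end of the path and a C1-C8 distance of 1.83 Å at the transition state. The forecast of 2.08 Å for C1-C8 was 0.25 Å too long. Next comes the carbon-oxygen bond of the bridge, with a C7-O4 distance of 1.44 Å at the reactant end of the path and a C7-O4 distance of 2.11 Å at the transition state. The forecast of 2.25 Å for C7-O4 was 0.14 Å too long, which counts as a hit.

How far have the bonds come at the saddle point? Bond orders are Wiberg bond orders in the IAO basis and charges are IAO charges, at B3LYP-D3(BJ)/def2-SVP. The breaking bonds stand at C1-C8 with a bond order of 0.55 at the transition state and C7-O4 with a bond order of 0.30. Around the ring the structure has C1-C2 with a bond order of 1.31, C5-C7 with a bond order of 1.38 and C2-C5 with a bond order of 1.37. The departing fragment has O4-C8 with a bond order of 1.50. On the way to the product side, C1-C8 has covered 41% of the way to its product bond order, while C7-O4 has covered 67% of the way to its product bond order. The two breaking bonds have made 54% of their change in bond order on average. The blind forecast that the transition state would be central holds: the transition state is central. Turning to the motion across the saddle point, of the stretching of the two breaking bonds in the imaginary mode, C1-C8 makes up 68%. Along the path the bonds change in one stage. Along the path C1-C8 lags behind C7-O4.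

What remains is the energy of the step. Energies are given in electronic energy at ωB97M-V/def2-TZVP//B3LYP-D3(BJ)/def2-SVP in the gas phase, unless something else is named, and a barrier is counted from the reactant at its lowest located minimum. The two sides of the reaction are separated by a reaction energy in electronic energy between the separate, relaxed molecules of the two sides at ωB97M-V/def2-TZVP//B3LYP-D3(BJ)/def2-SVP in the gas phase that comes to -3.6 kcal/mol. Two continuum media come next. Going from the gas phase to the SMD (solvation model based on density) continuum model of acetonitrile at B3LYP-D3(BJ)/def2-SVP, in electronic energy, moves the barrier, counted from the reactant at its lowest located minimum, by 0.2 kcal/mol, which counts as about the same. Going from the gas phase to the SMD (solvation model based on density) continuum model of toluene at B3LYP-D3(BJ)/def2-SVP, in electronic energy, moves the barrier, counted from the reactant at its lowest located minimum, by 0.1 kcal/mol, which counts as about the same. The height of the barrier itself closes the account. Keeping the structures of the saddle point and of the minima on both sides as B3LYP-D3(BJ)/def2-SVP gave them, the barrier in electronic energy above the reactant at its lowest located minimum in the gas phase is 32.0 kcal/mol at B3LYP-D3(BJ)/def2-SVP, 31.8 kcal/mol at B3LYP-D3(BJ)/6-31G(d), 30.1 kcal/mol at B3LYP-D3(BJ)/def2-TZVP, 38.8 kcal/mol at M06-2X/6-311+G(d,p) and 38.9 kcal/mol at ωB97M-V/def2-TZVP. The blind forecast of 34.0 kcal/mol for the barrier in electronic energy above the reactant at its lowest located minimum at ωB97M-V/def2-TZVP//B3LYP-D3(BJ)/def2-SVP in the gas phase was 4.9 kcal/mol too low.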